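A: On seeing `C/[N:4]=[C:6](\N)[CH:8](O)[C:2]#N` next to `C[N:4]([C:2]#N)/[C:6](N)=[CH:8]\O`, the forecaster thought of a cyano group moving across the amidine. The cyano carbon C2 is bonded to C8, the carbon that also bears the hydroxyl group. In the product C2 is bonded to N4, the nitrogen that carries the methyl group.

B: Which bonds does that touch, as drawn?

A: C8-C2 breaks and N4-C2 forms. The double bond drawn at C6-N4 drops to a single bond, and C8-C6 rises to a double bond. C6 keeps its amino group throughout.

B: And the arrangement of the reacting atoms?

A: C2, C8, C6 and N4 form a ring of four atoms at the transition state, with C2 as the bridge from C8 to N4.

B: How did the forecaster get from there to a barrier?

A: The forecaster pictured a cyanide fragment sliding along a polarised framework. It reasoned that a shift of this kind should be costly. The forecaster argued that the amino group on C6 would ease the cost compared with a bare imine. It thought that no further conjugated system would help the migration, and from this it guessed its barrier.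

B: What of the geometry?

A: The forecaster expected both partial bonds to be long and close to each other in length. The breaking bond should be somewhat the longer of the two, because it thought the product side would gain from conjugation of the amino group with the new double bond. The forecaster concluded that the transition state would be central.

B: Then the optimised saddle point. Where does C2 sit relative to the nitrogen?

A: The structure has N4-C2 at 1.44 Å at the transition state, to be set beside N4-C2 at 1.33 Å at the product end of the path. The blind forecast of 2.05 Å for N4-C2 at the transition state came out 0.61 Å too long.

B: And on the carbon side?

A: The starting point is C8-C2 at 1.47 Å at the reactant end of the path, and the saddle point shows C8-C2 at 1.93 Å at the transition state. For this distance, the forecast of 2.15 Å for C8-C2 came out 0.22 Å too long.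

B: Is it a proper first-order saddle point, and what moves in it?

A: The frequency analysis yields a single imaginary frequency of 500i cm-1. Within that mode, C8-C2 makes up 92% of the stretching of the two forming and breaking bonds in the imaginary mode.

B: Lengths are one gauge. How far have the bonds come by bond order?

A: A convention to begin with: by bond order is meant the Wiberg bond order in the IAO basis, by charge the IAO charge, at B3LYP-D3(BJ)/def2-SVP. On that scale N4-C2 has covered 77% of the way to its product bond order at the transition state, while C8-C2 has covered 54% of the way to its product bond order. On average the two forming and breaking bonds stand at 66% of their change in bond order.

B: Which places the saddle point where along the path?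

A: The blind forecast that the transition state would be central does not hold: the saddle point is late.

B: That leaves the energies. What is the convention?

A: Throughout, barriers are counted from the minimum at the reactant end of the path; unless something else is named they are given in electronic energy, in the gas phase, at ωB97M-V/def2-TZVP//B3LYP-D3(BJ)/def2-SVP. The two minima are separated by a reaction energy in electronic energy between the minima at the two ends of the path at ωB97M-V/def2-TZVP//B3LYP-D3(BJ)/def2-SVP in the gas phase that comes to 13.8 kcal/mol.

B: And the climb to the four-atom ring?

A: The calculation finds a barrier in electronic energy above the minimum at the reactant end of the path at ωB97M-V/def2-TZVP//B3LYP-D3(BJ)/def2-SVP in the gas phase that comes to 62.7 kcal/mol. As to the height, the blind forecast of 38.0 kcal/mol for the barrier in electronic energy above the minimum at the reactant end of the path at ωB97M-V/def2-TZVP//B3LYP-D3(BJ)/def2-SVP in the gas phase came out 24.7 kcal/mol too low.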